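What changes in this furan-bearing ketone, bond by bond, when the silyl group leaves carbon?

Start with the drawing, `C[C:4](=[O:1])[C@H:9](c1ccco1)[SiH3:6]>>C/[C:4]([O:1][SiH3:6])=[CH:9]/c1ccco1`: C9 carries a hydrogen, a silyl group and a furan ring, and it is bonded to the carbonyl carbon C4, whose other substituent is a methyl group. The step drawn here, read from left to right, is a 1,3-shift of a silyl group from carbon to oxygen.

The molecule on the left is a ketone, with O1 double-bonded to C4. Si6, which bears three hydrogens, is bonded to C9, and C9 is drawn as a stereocentre. The furan ring is attached through the ring carbon next to the ring oxygen.

The molecule on the right is an enol silyl ether. Si6 passes from C9 to O1: Si6-O1 is the new bond, and Si6-C9 breaks. C4-O1 drops to a single bond, and C9-C4 rises to a double bond. O1 now stands between C4 and Si6, with a single bond to each. C9 is a stereocentre no longer; the double bond C9-C4 is drawn with the methyl group and the furan ring on opposite sides. One single bond separates it from the double bond of the ring at the attachment carbon.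

Only the level of the energy changes: the geometries are those of B3LYP-D3(BJ)/def2-SVP; the energies are electronic, in the gas phase; reaction energies are differences between the reactant and the product, each at its lowest located minimum. From B3LYP-D3(BJ)/def2-SVP to ωB97M-V/def2-TZVP this step's reaction energy goes from -10.8 kcal/mol to -10.6 kcal/mol; the shift is +0.2 kcal/mol. In this class, with 203 steps counted, the median shift is -1.8 kcal/mol, with eight of ten between -2.6 kcal/mol and -0.4 kcal/mol; this step is among those counted and lies over that span. For a further step in this class, the estimate of the reaction energy at ωB97M-V/def2-TZVP is the value at B3LYP-D3(BJ)/def2-SVP less 1.8 kcal/mol, with a margin of 1.4 kcal/mol (how far the span above reaches from its median); it is the shift's spread that the margin measures: how near either level comes to the true value is another matter. This step by the rule: -10.8 kcal/mol less 1.8 kcal/mol comes to -12.6 kcal/mol, where ωB97M-V/def2-TZVP gives -10.6 kcal/mol, 2.0 kcal/mol away, outside the margin.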